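`[CH:1]#[N+:8][NH-:9].C1COC([C:5]#[N:4])O1>>C1COC([c:5]2[nH:9][n:8][cH:1][n:4]2)O1`

`[CH:1]#[N+:8][NH-:9].FC(F)(F)[C:5]#[N:4]>>FC(F)(F)[c:5]1[nH:9][n:8][cH:1][n:4]1`

Taken from left to right as drawn, the one reaction is a 1,3-dipolar cycloaddition of a nitrile imine to a cyano group and so is the other.

Both the 1,3-dioxolan-2-yl member and the trifluoromethyl member have the same nitrile imine on the left-hand side: C1 carries one hydrogen and is triple-bonded to N8, N8 carries the positive charge, and N9 carries a hydrogen and the negative charge. Its partner in each case is a molecule with a cyano group, C5 triple-bonded to N4. The right-hand side is one molecule, a five-membered ring of C5, N9, N8, C1 and N4, with the formal charges gone. Two new bonds close that ring: C1-N4 forms and N9-C5 forms. No bond is lost outright. C1-N8 and N4-C5, triple on the left-hand side, are double bonds in the ring as drawn. The one changed group sits on C5, an atom whose bonds change: on the cyano carbon on the left-hand side, and on the ring carbon between N4 and N9 on the right-hand side. In the 1,3-dioxolan-2-yl member it is a five-membered ring with two oxygens, joined to C5 through the carbon between those oxygens; in the trifluoromethyl member it is a carbon bearing three fluorines.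

Structures are not part of the comparison: reactants and products are those of B3LYP-D3(BJ)/def2-SVP, and so are the harmonic frequencies; right-hand side less left-hand side, taken between the separate, relaxed molecules of the two sides: that is either member's reaction energy; a difference of 1.0 kcal/mol or less is too close to call; above that, the lower reaction energy is the more negative or less positive one; neither the level nor the medium changes: each number is a reaction energy at B3LYP-D3(BJ)/def2-SVP in the gas phase; in the free energies the temperature is 298.15 K and each molecule is an ideal gas at 1 atm; a product that is one molecule has less free motion than the two reactants had, and only the free energy counts that loss of entropy.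

In electronic energy the reaction energy of the 1,3-dioxolan-2-yl member is -85.9 kcal/mol and that of the trifluoromethyl member -90.4 kcal/mol: the trifluoromethyl member is lower in reaction energy by 4.5 kcal/mol.

Taken in free energy, the reaction energy is -66.8 kcal/mol in the 1,3-dioxolan-2-yl member's case and -72.4 kcal/mol in the trifluoromethyl member's: the trifluoromethyl member is lower in reaction energy by 5.6 kcal/mol.

The difference, the trifluoromethyl member's reaction energy less the 1,3-dioxolan-2-yl member's, is itself a reaction energy: that of a formal exchange, the trifluoromethyl member's reaction run forwards and the 1,3-dioxolan-2-yl member's run backwards.

As the kind of energy changes, the 1,3-dioxolan-2-yl member's reaction energy shifts by +19.1 kcal/mol, the trifluoromethyl member's by +18.0 kcal/mol: the difference goes from -4.5 kcal/mol to -5.6 kcal/mol, a change of 1.1 kcal/mol.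

For 30 pairs from 34 reactions of the class, the median sizes are 19.2 kcal/mol for the shift of a reaction energy and 0.4 kcal/mol for the change of a difference; in eight pairs out of ten the change stays at 1.1 kcal/mol or less; 20 pairs can be ranked in electronic energy, and in free energy the ranking is unchanged in 19, reversed in none and lost, as too close, in 1; that count includes this pair.

Given a further pair from this class, estimate the difference in free energy by the one in electronic energy; eight times out of ten the two lie within 1.1 kcal/mol; the lower member stays the lower in 19 of 20 pairs that can be ranked; single reaction energies are shifted at least twice as much, 19.2 kcal/mol against 0.4 kcal/mol in the median; the 1.1 kcal/mol reflects how the differences scatter, not how accurate the harmonic treatment is.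

In this pair the difference changes by 1.1 kcal/mol, within the rule's 1.1 kcal/mol; the trifluoromethyl member stays the lower member, in electronic energy and in free energy.

How often such an estimate holds was counted on some computed cases of the class; for further cases it may hold less often.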